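The bonds to be made in `C[c:5]1[cH:4][cH:8]c(=O)o[cH:1]1.CC(C)(C)[C:6]#[CH:2]>>CC(C)(C)[C:6]1=[CH:2][C@H:1]2OC(=O)[C@@H:8]1[CH:4]=[C:5]2C` are C8-C6 and C1-C2, and nothing has to be cut outright: the rest of the work is a shuffling of multiple bonds.

Start with the left side. `C[c:5]1[cH:4][cH:8]c(=O)o[cH:1]1` is a ring of six atoms: C1, C5, C4, C8, a carbonyl carbon and a ring oxygen. C1 carries a hydrogen and is bonded to the ring oxygen; C8 carries a hydrogen and is bonded to the carbonyl carbon. Between them stand C4, with a hydrogen, and C5, with the methyl group. Drawn with localised double bonds, the ring has them at C8-C4 and C5-C1, with C4-C5 single between them. So C8, C4, C5 and C1 make up a four-carbon diene with C8 and C1 as its ends, and the ester link closes the ring across those ends. The partner `[CH:2]#[C:6]C(C)(C)C` is a terminal alkyne: C2 carries a hydrogen and C6 carries the tert-butyl group.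

Which end goes to which? The product as drawn answers that: C6, with the tert-butyl group, is joined to C8, next to the carbonyl carbon, and C2 is joined to C1, next to the ring oxygen.

Now the bookkeeping. In the same step, C8-C4 drops to a single bond, C5-C1 drops to a single bond, and C4-C5 rises to a double bond. C6-C2 drops from a triple to a double bond. No hydrogen moves, and the ester link stays whole.

The result is `C[C:5]1=[CH:4][C@H:8]2C(=O)O[C@@H:1]1[CH:2]=[C:6]2C(C)(C)C`. C1 and C8 are now bridgehead carbons, each with one hydrogen, joined by three bridges of two atoms each: C2 and C6 with their double bond, C4 and C5 with theirs, and the ring oxygen with the carbonyl carbon.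

What does it cost to bring C8 and C1 onto the two alkyne carbons?

No structure was relaxed in a solvent: each number there rests on single points at the gas-phase geometries and is set against the gas phase; energies are electronic, at B3LYP-D3(BJ)/def2-SVP, the barrier counted from the complex of the two partners; 0.5 kcal/mol or less counts as about the same.

The calculation finds a barrier of 26.0 kcal/mol in the gas phase for this addition.

For acetonitrile, the conductor-like model lowers the barrier by 0.6 kcal/mol; SMD lowers it by 0.7 kcal/mol.

For toluene, the conductor-like model lowers the barrier by 0.3 kcal/mol; SMD lowers it by 0.5 kcal/mol: both count as about the same as in the gas phase.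

Between the two solvents in the conductor-like model the barrier differs by 0.3 kcal/mol, which counts as about the same.

Charges are IAO charges.

The labelled atoms are the ring carbons C1, C4, C5 and C8 of the diene and the alkyne carbons C2 and C6, and the bonds that change at them are C8-C6, C1-C2, C4-C5, C8-C4, C5-C1 and C6-C2.

The labelled atoms bear about as much charge, whatever its sign, at the transition state as at the reactant end of the path.

In every 100 steps computed alike whose labelled atoms bear about as much charge, signs aside, at the transition state, acetonitrile in the conductor-like model lowers the barrier in 46, raises it in 18 and leaves it about the same in 36: this step belongs to the 46 with the lower barrier; in SMD acetonitrile lowers this step's barrier.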